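Which bonds have to be made, and which broken? Read them off the drawing: `COC(=O)C[N+:3](=[CH2:9])[O-:2].C[C:4]#[C:7]Br>>COC(=O)C[N:3]1[CH2:9][C:4](C)=[C:7](Br)[O:2]1`. As drawn, from left to right, this step is a 1,3-dipolar cycloaddition of a nitrone to an alkyne. Two bonds have to be made: C9-C4 and O2-C7. And what is gone? Between the labelled atoms, no link vanishes outright: C9-N3 drops to a single bond, and C4-C7 drops to a double bond. Now look at the partners. On the left stands `[CH2:9]=[N+:3]([O-:2])CC(=O)OC`, the nitrone. Its N3 carries a formal positive charge, a double bond to the methylene carbon C9 and a single bond to O2, which carries a formal negative charge. The third substituent on N3 is a methylene group leading to a methyl ester. Beside it stands `C[C:4]#[C:7]Br`, the alkyne, with a methyl group on C4 and a bromine on C7. What do you get on the right? You get `COC(=O)C[N:3]1[CH2:9][C:4](C)=[C:7](Br)[O:2]1`, with a ring of five atoms running N3, C9, C4, C7, O2 and back to N3. Which end of the alkyne meets which end of the nitrone? The methyl-bearing C4 is bonded to C9, and the bromine-bearing C7 is bonded to O2. The formal charges on N3 and O2 are gone. A reaction energy is the difference between the separate, relaxed molecules of the two sides; electronic energies in the gas phase are used throughout; one set of geometries, optimised at B3LYP-D3(BJ)/def2-SVP, serves both levels. From B3LYP-D3(BJ)/def2-SVP to B3LYP-D3(BJ)/def2-TZVP this step's reaction energy goes from -56.4 kcal/mol to -49.1 kcal/mol: a shift of +7.3 kcal/mol. Among the 416 steps counted for this class, the shift has a median of +7.6 kcal/mol, eight of ten from +6.4 kcal/mol to +8.9 kcal/mol; among those counted, this step lies inside that span. Given a further step of the class, the reaction energy at B3LYP-D3(BJ)/def2-TZVP is estimated as the one at B3LYP-D3(BJ)/def2-SVP plus 7.6 kcal/mol, usually to within 1.3 kcal/mol, that span's farthest reach from its median; such a margin covers the move from one level to the other and says nothing of the error left at the second. For this step the rule yields -56.4 kcal/mol plus 7.6 kcal/mol, that is -48.8 kcal/mol, against -49.1 kcal/mol at B3LYP-D3(BJ)/def2-TZVP, 0.3 kcal/mol away, inside the margin.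

How often such an estimate holds was counted on some computed cases of the class; for further cases it may hold less often.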